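Student: In `C=[CH:6][N+:5]([O-:2])=[CH2:3]>>C=[CH:6][O:2][N:5]=[CH2:3]`, C6-O2 has to be made and C6-N5 has to be broken: what does this step involve, and what do I allow for on its barrier?

Tutor: The steps classed with this one are steps that start from one molecule, taken from a public data set and computed anew; they share one pattern of bonds with it: a carbon-oxygen bond forms and a carbon-nitrogen bond breaks. The sorting looks at the changing bonds and at which of them share an atom, at nothing beyond in the molecule; the members hold up to 10 non-hydrogen atoms.

Now to the drawing, atom by atom. The reactant `C=[CH:6][N+:5](=[CH2:3])[O-:2]` is a nitrone with five non-hydrogen atoms, and N5 stands at its centre. N5 has three neighbours and carries the formal positive charge. O2 is attached to N5 alone and carries the formal negative charge. C3 is a methylene end, with two hydrogens and a double bond to N5. C6 bears one hydrogen and a double bond to an unlabelled methylene carbon, which makes it the inner carbon of a vinyl group on N5.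

In this step that vinyl group changes its place of attachment, moving from nitrogen to oxygen. One bond forms and one bond breaks, and C6 is the atom they share. The product `C=[CH:6][O:2][N:5]=[CH2:3]` has the new C6-O2 bond, so C6 now bears oxygen where it bore nitrogen. O2 now has two neighbours, C6 and N5, and N5 has two neighbours, O2 and C3. Neither atom carries a formal charge any more.

Counted from the minimum at the reactant end of the path: electronic energies, gas phase, geometries from B3LYP-D3(BJ)/def2-SVP throughout. The barrier of this step: 52.2 kcal/mol at B3LYP/def2-SVP; 53.1 kcal/mol at B3LYP-D3(BJ)/def2-SVP; the move, +0.9 kcal/mol. The class's own record, 145 steps computed alike: a median move of +0.8 kcal/mol, eight of ten from +0.2 kcal/mol to +1.2 kcal/mol: this step lies inside that span. The rule to carry over to a next step of this class computed alike: barrier at B3LYP/def2-SVP plus the class's median gives the barrier at B3LYP-D3(BJ)/def2-SVP, within 0.6 kcal/mol for eight of ten or more of the steps counted. Two distances for this step: 0.9 kcal/mol between its barriers at B3LYP/def2-SVP and at B3LYP-D3(BJ)/def2-SVP as they stand, 0.1 kcal/mol once the median is added (53.0 kcal/mol): the latter is within the allowance. The 145 steps counted include this step.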